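`C[N:1]([Cl:3])[B-:4]1([c:2]2cccc(F)c2)OCCO1`

Let us look at the drawing before anything else. N1 carries a methyl group and the chlorine Cl3, and it is bonded to B4. B4 has a formal negative charge. Besides N1 it holds C2, a carbon of a benzene ring with a fluorine meta to it, and two oxygens. Those two oxygens are tied by two methylene groups into a five-membered ring.

We write the step out in full: `C[N:1]([Cl:3])[B-:4]1([c:2]2cccc(F)c2)OCCO1>>C[N:1]([B:4]1OCCO1)[c:2]1cccc(F)c1.[Cl-:3]`.

As drawn, from left to right, this step is a shift of carbon from boron to nitrogen with loss of chloride.

On the right, N1 holds the methyl group, C2 and B4, and B4 has three neighbours and no charge. Chloride stands alone. Three bonds change: C2-N1 forms, C2-B4 breaks and N1-Cl3 breaks.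

What can we say from the structures alone? One would expect the nitrogen-chlorine bond to be weak and chloride to be a good leaving group. The forecaster reasoned that the aryl ring could reach nitrogen through its ipso carbon while keeping its electrons delocalized. It reasoned that the anionic boron would need no new charge, and that charge would flow from boron onto the departing chloride. The forecaster expected these features to keep the barrier down.

The forecaster reasoned that a weak nitrogen-chlorine bond would be traded for a strong aryl carbon-nitrogen bond. The neutral product should gain from donation of the nitrogen lone pair into the empty boron orbital, and chloride should leave as a solvated anion. The forecaster expected a strongly downhill step.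

Now we want numbers. The level is ωB97M-V/def2-TZVP//B3LYP-D3(BJ)/ma-def2-SVP (with p functions on hydrogen) in a conductor-like polarizable continuum model of tetrahydrofuran, the energies are given in electronic energy and a barrier is counted from the reactant at its lowest located minimum, unless something else is named; the geometries were optimised in that medium too.

The climb comes out as a barrier of 22.0 kcal/mol at ωB97M-V/def2-TZVP//B3LYP-D3(BJ)/ma-def2-SVP (with p functions on hydrogen) in a conductor-like polarizable continuum model of tetrahydrofuran, in electronic energy, above the reactant at its lowest located minimum.

The blind forecast of 14.0 kcal/mol for the barrier in electronic energy above the reactant at its lowest located minimum at ωB97M-V/def2-TZVP//B3LYP-D3(BJ)/ma-def2-SVP (with p functions on hydrogen) in a conductor-like polarizable continuum model of tetrahydrofuran came out 8.0 kcal/mol too low.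

Let us go through the kinds of energy one at a time. With the zero-point energy included, we write down a barrier of 21.0 kcal/mol at ωB97M-V/def2-TZVP//B3LYP-D3(BJ)/ma-def2-SVP (with p functions on hydrogen) in a conductor-like polarizable continuum model of tetrahydrofuran, in electronic energy with zero-point energy, above the reactant at its lowest located minimum.

The barrier, counted from the reactant at its lowest located minimum, moves by 1.0 kcal/mol when electronic energy with zero-point energy takes the place of electronic energy at B3LYP-D3(BJ)/ma-def2-SVP (with p functions on hydrogen) in a conductor-like polarizable continuum model of tetrahydrofuran: the two values count as about the same.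

Enthalpy comes next, with a barrier of 21.1 kcal/mol at ωB97M-V/def2-TZVP//B3LYP-D3(BJ)/ma-def2-SVP (with p functions on hydrogen) in a conductor-like polarizable continuum model of tetrahydrofuran, in enthalpy, above the reactant at its lowest located minimum.

The barrier, counted from the reactant at its lowest located minimum, moves by 0.9 kcal/mol when enthalpy takes the place of electronic energy at B3LYP-D3(BJ)/ma-def2-SVP (with p functions on hydrogen) in a conductor-like polarizable continuum model of tetrahydrofuran: the two values count as about the same.

On the board we then put a barrier of 21.0 kcal/mol at ωB97M-V/def2-TZVP//B3LYP-D3(BJ)/ma-def2-SVP (with p functions on hydrogen) in a conductor-like polarizable continuum model of tetrahydrofuran, in free energy (harmonic, 1 atm), above the reactant at its lowest located minimum.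

The treatment of low modes after Grimme places each vibration's entropy between that of a harmonic oscillator and that of a free rotor, closer to the rotor the softer the vibration, and it leaves zero-point energy and enthalpy harmonic.

With that treatment we have a barrier of 20.9 kcal/mol at ωB97M-V/def2-TZVP//B3LYP-D3(BJ)/ma-def2-SVP (with p functions on hydrogen) in a conductor-like polarizable continuum model of tetrahydrofuran, in free energy (low modes after Grimme, 1 atm), above the reactant at its lowest located minimum.

The barrier, counted from the reactant at its lowest located minimum, falls by 1.1 kcal/mol when free energy (low modes after Grimme, 1 atm) takes the place of electronic energy at B3LYP-D3(BJ)/ma-def2-SVP (with p functions on hydrogen) in a conductor-like polarizable continuum model of tetrahydrofuran.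

The remaining choice is the standard state. Here we find a barrier of 21.0 kcal/mol at ωB97M-V/def2-TZVP//B3LYP-D3(BJ)/ma-def2-SVP (with p functions on hydrogen) in a conductor-like polarizable continuum model of tetrahydrofuran, in free energy (harmonic, 1 M), above the reactant at its lowest located minimum, and beside it a barrier of 20.9 kcal/mol at ωB97M-V/def2-TZVP//B3LYP-D3(BJ)/ma-def2-SVP (with p functions on hydrogen) in a conductor-like polarizable continuum model of tetrahydrofuran, in free energy (low modes after Grimme, 1 M), above the reactant at its lowest located minimum.

The barrier, counted from the reactant at its lowest located minimum, falls by 1.1 kcal/mol when free energy (low modes after Grimme, 1 M) takes the place of electronic energy at B3LYP-D3(BJ)/ma-def2-SVP (with p functions on hydrogen) in a conductor-like polarizable continuum model of tetrahydrofuran.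

Now to where the step leads. The path has a -65.2 kcal/mol reaction energy at ωB97M-V/def2-TZVP//B3LYP-D3(BJ)/ma-def2-SVP (with p functions on hydrogen) in a conductor-like polarizable continuum model of tetrahydrofuran, in electronic energy, between the minima at the two ends of the path. It also has a -74.4 kcal/mol reaction energy at B3LYP-D3(BJ)/ma-def2-SVP (with p functions on hydrogen) in a conductor-like polarizable continuum model of tetrahydrofuran, in electronic energy, between the minima at the two ends of the path. The separated species have a -61.4 kcal/mol reaction energy at ωB97M-V/def2-TZVP//B3LYP-D3(BJ)/ma-def2-SVP (with p functions on hydrogen) in a conductor-like polarizable continuum model of tetrahydrofuran, in electronic energy, between the separate, relaxed molecules of the two sides.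

The blind forecast of -50.0 kcal/mol for the reaction energy in electronic energy between the separate, relaxed molecules of the two sides at ωB97M-V/def2-TZVP//B3LYP-D3(BJ)/ma-def2-SVP (with p functions on hydrogen) in a conductor-like polarizable continuum model of tetrahydrofuran came out 11.4 kcal/mol too high.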